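I start with the drawing. `C1CC(/[N:7]=[CH:5]/[CH:3]=[CH:2]\[CH3:4])C1>>C1CC([NH:7]/[CH:5]=[CH:3]\[CH:2]=[CH2:4])C1`. N7 carries a four-membered carbon ring and is double-bonded to C5. C5 bears one hydrogen and is singly bonded to C3, and C3 is double-bonded to C2. C2 holds the methyl carbon C4, and H4 is one of its three hydrogens. The four-membered ring stands on N7 on both sides of the arrow.

So H4 has to leave C4 and end on N7. The new N-H bond is H4-N7, and H4-C4 breaks. In the same step, C4-C2 rises to a double bond and C3-C5 rises to a double bond. C2-C3 drops to a single bond, and C5-N7 drops to a single bond.

As drawn, from left to right, this step is a [1,5] sigmatropic shift of hydrogen from a methyl group, cis to the imine carbon and facing the lone pair of nitrogen, to the nitrogen of a 1-azadiene, giving a dienamine.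

Now I pin down the geometry. The saddle point and the minima on both sides were optimised at B3LYP-D3(BJ)/def2-SVP, in the gas phase. The other two levels, M06-2X/6-31G(d) and ωB97X-D/def2-TZVP, are single points on those geometries. That leaves me three questions. How high is the barrier at the geometry's own level? What does each of the other levels give for this saddle point? How far, and which way, does each stand from the geometry's own level? I will take them in that order.

Unless the sentence names something else, read every energy as electronic energy at B3LYP-D3(BJ)/def2-SVP in the gas phase and every barrier as measured from the reactant at its lowest located minimum.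

I begin at the geometry's own level, where the calculation gives a barrier of 27.0 kcal/mol at B3LYP-D3(BJ)/def2-SVP in the gas phase, in electronic energy, above the reactant at its lowest located minimum. Next comes a barrier of 32.3 kcal/mol at M06-2X/6-31G(d)//B3LYP-D3(BJ)/def2-SVP in the gas phase, in electronic energy, above the reactant at its lowest located minimum. The third level brings a barrier of 30.6 kcal/mol at ωB97X-D/def2-TZVP//B3LYP-D3(BJ)/def2-SVP in the gas phase, in electronic energy, above the reactant at its lowest located minimum.

Now I turn to the product end of the path, the dienamine `C=C/C=C\NC1CCC1`. The step carries a reaction energy of 2.1 kcal/mol at B3LYP-D3(BJ)/def2-SVP in the gas phase, in electronic energy, between the reactant and the product, each at its lowest located minimum. Beside it I put a reaction energy of 6.6 kcal/mol at M06-2X/6-31G(d)//B3LYP-D3(BJ)/def2-SVP in the gas phase, in electronic energy, between the reactant and the product, each at its lowest located minimum. The third entry is a reaction energy of 3.0 kcal/mol at ωB97X-D/def2-TZVP//B3LYP-D3(BJ)/def2-SVP in the gas phase, in electronic energy, between the reactant and the product, each at its lowest located minimum.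

Back to my last question, with the levels in the same order. First, set against B3LYP-D3(BJ)/def2-SVP, M06-2X/6-31G(d)//B3LYP-D3(BJ)/def2-SVP raises the barrier, counted from the reactant at its lowest located minimum, by 5.3 kcal/mol; both barriers are in electronic energy in the gas phase. Then, set against B3LYP-D3(BJ)/def2-SVP, ωB97X-D/def2-TZVP//B3LYP-D3(BJ)/def2-SVP raises the barrier, counted from the reactant at its lowest located minimum, by 3.6 kcal/mol; both barriers are in electronic energy in the gas phase.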